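Start with the frontier orbital energies of the two molecules in `C1C[N+:4]([O-:8])=[CH:1]C1.CC1(C)CC(C)(C)[C:9]1=[S:5]>>CC1(C)CC(C)(C)[C:9]12[O:8][N:4]1CCC[C@H:1]1[S:5]2`. Partner A is `[O-:8][N+:4]1=[CH:1]CCC1`, which bears C1, N4 and O8, and partner B is `CC1(C)CC(C)(C)[C:9]1=[S:5]`, which bears S5 and C9. As drawn, from left to right, this step is a 1,3-dipolar cycloaddition of a nitrone to a thiocarbonyl group.

One convention covers the energies in this text: the level is ωB97X-D/def2-TZVP//B3LYP-D3(BJ)/def2-SVP in the gas phase and the energies are given in electronic energy, unless something else is named; a barrier is counted from the separated molecules. The calculation places the HOMO of partner A at -5.8 eV at B3LYP-D3(BJ)/def2-SVP and the LUMO of partner A at -0.4 eV at B3LYP-D3(BJ)/def2-SVP. Its counterparts are the HOMO of partner B at -5.8 eV at B3LYP-D3(BJ)/def2-SVP and the LUMO of partner B at -1.9 eV at B3LYP-D3(BJ)/def2-SVP. Which pairing of a filled orbital with an empty one has the narrower gap? The gap from the HOMO of partner B to the LUMO of partner A at B3LYP-D3(BJ)/def2-SVP, 5.4 eV, is larger than the gap from the HOMO of partner A to the LUMO of partner B at B3LYP-D3(BJ)/def2-SVP, 3.9 eV.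

Now the drawn structures, and what has to change in them. In partner A, C1 carries one hydrogen and is joined to N4 by a double bond within a five-membered ring. N4 bears O8, with a formal positive charge on N4 and a formal negative charge on O8. In partner B, C9 belongs to a four-membered ring and carries S5 by a double bond. Both ring neighbours of C9 hold two methyl groups each. Two bonds form, C1-S5 and O8-C9. C1-N4 drops to a single bond, and S5-C9 drops to a single bond.

How long are the forming bonds at the transition state? The optimised structure has 2.46 Å for C1-S5 and 1.98 Å for O8-C9 at the transition state, and C1, N4, O8, C9 and S5 make up a ring of five atoms there.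

How far has the bonding changed at that point? By bond order is meant the Wiberg bond order in the IAO basis, by charge the IAO charge, at B3LYP-D3(BJ)/def2-SVP. The two forming bonds stand at C1-S5 with a bond order of 0.35 at the transition state and O8-C9 with a bond order of 0.43. The three other bonds of the ring show C1-N4 with a bond order of 1.40, S5-C9 with a bond order of 1.42 and O8-N4 with a bond order of 1.18.

Where between the two ends does this structure lie? The two forming bonds have made 42% of their change in bond order on average, and this is a central transition state. How many stages does the path have? Along the path the bonds change in one stage.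

Which partner gives electrons on the way there? Partner A has given up 0.14 e of charge at the transition state, and partner B has taken up 0.14 e of charge at the transition state.

Which partner pays more to bend into shape? The electronic distortion energy of partner A at B3LYP-D3(BJ)/def2-SVP in the gas phase, 10.2 kcal/mol, is smaller than that of partner B, 13.8 kcal/mol. Against that cost stands an electronic interaction energy of -28.4 kcal/mol between the two distorted partners at the transition state at B3LYP-D3(BJ)/def2-SVP in the gas phase.

How high is the barrier, then? The calculation arrives at a barrier in electronic energy above the separated molecules at ωB97X-D/def2-TZVP//B3LYP-D3(BJ)/def2-SVP in the gas phase that comes to 4.4 kcal/mol.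

And where does the step end? Its close comes with a -21.2 kcal/mol reaction energy in electronic energy between the separate, relaxed molecules of the two sides at ωB97X-D/def2-TZVP//B3LYP-D3(BJ)/def2-SVP in the gas phase.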